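Two bonds have to be made in `CC(C)/[CH:6]=[N+:9]1/CCC(=O)[N-:1]1.C[N:5]=[CH2:2]>>CC(C)[C@@H:6]1[N:9]2CCC(=O)[N:1]2[CH2:2][N:5]1C`: C6-N5 and N1-C2. Two others are drawn double on the left and single on the right: C6-N9 drops to a single bond, and N5-C2 drops to a single bond. The step drawn here, read from left to right, is a 1,3-dipolar cycloaddition of an azomethine imine to an imine.

The dipole is `CC(C)/[CH:6]=[N+:9]1/CCC(=O)[N-:1]1`. Its atoms run C6, N9, N1: N9 carries the formal positive charge, N1 the formal negative charge, and C6 bears the isopropyl group. N9 and N1 are neighbours in a ring that also holds two methylene groups and a carbonyl carbon, and that carbonyl carbon is bonded to N1. The partner imine is `C[N:5]=[CH2:2]`, with C2 as its methylene end and a methyl group on N5. The new bonds pair C6 with N5 and N1 with C2, so a ring closes through C6, N9, N1, C2 and N5. The molecule drawn on the right, `CC(C)[C@H:6]1[N:5](C)[CH2:2][N:1]2C(=O)CC[N:9]12`, holds two five-membered rings that share one bond. The transition state treated here is endo, the methyl group on N5 pointing to the side of N9, the dipole's middle atom.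

The open questions concern the height of the path and the way the two new bonds are made along it. The bond orders are of Wiberg's kind, in the IAO basis. The setting, unless another is named: electronic energy, B3LYP-D3(BJ)/def2-SVP, the gas phase, with a barrier measured from the complex of the two partners.

Where on the path does the transition state lie? The transition state is reached at 44% of the stretch of the path in which the bonds change. The distances to watch run from C6 to N5 and from N1 to C2: 44% of the way along the stretch of the path in which the bonds change, the electronic energy at B3LYP-D3(BJ)/def2-SVP in the gas phase lies 12.4 kcal/mol above the complex of the two partners; C6-N5 measures 1.94 Å (bond order 0.45), N1-C2 measures 2.26 Å (0.29). The computed climb to that saddle point comes to a 12.4 kcal/mol barrier at B3LYP-D3(BJ)/def2-SVP in the gas phase, in electronic energy, above the complex of the two partners. Beside it stands a 14.8 kcal/mol barrier at ωB97M-V/def2-TZVP//B3LYP-D3(BJ)/def2-SVP in the gas phase, in electronic energy, above the complex of the two partners.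

Which of the two new bonds has come further at the transition state? At the transition state, N1-C2 is less advanced than C6-N5. And how far along is that saddle point by bond order? The two forming bonds have made 37% of their change in bond order at the transition state, on average: by that measure (under 40% early, over 60% late) it is early; where it lies on the way, in per cent of the stretch, is another measure.

Do C6-N5 and N1-C2 change together or one after the other? Along the path C6-N5 changes before N1-C2. Along the path the bonds change in one stage.

Beyond the saddle point, the bonds to look at are still C6-N5 and N1-C2: 75% of the way along the stretch of the path in which the bonds change, the electronic energy at B3LYP-D3(BJ)/def2-SVP in the gas phase lies 1.2 kcal/mol above the complex of the two partners; C6-N5 measures 1.52 Å (bond order 0.90), N1-C2 measures 1.96 Å (0.59). The point at 75% of that stretch is not the path's end: its energy stands 25.2 kcal/mol above the minimum at the product end of the path. For the whole step, the calculation gives a -24.0 kcal/mol reaction energy at B3LYP-D3(BJ)/def2-SVP in the gas phase, in electronic energy, between the minima at the two ends of the path.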